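In `Br[C:6]#[N+:3][O-:9].C[C@H](Br)[CH:4]=[O:2]>>C[C@H](Br)[C@H:4]1[O:9][N:3]=[C:6](Br)[O:2]1`, a bromine atom sits on C6, the carbon of the nitrile oxide, beside N3, which carries the positive formal charge, and the terminal O9 carries the negative one. The aldehyde carbon C4 holds one hydrogen and a neighbouring stereocentre that bears a bromine atom, a methyl group and a hydrogen. As drawn, from left to right, this step is a 1,3-dipolar cycloaddition of a nitrile oxide to a carbonyl group. The bond C6-O2 forms between the nitrile carbon and the aldehyde oxygen, and O9-C4 forms between the oxide oxygen and the aldehyde carbon. The aldehyde bond O2-C4 drops to a single bond, and C6-N3, triple in the nitrile oxide, is drawn double in the product. There the formal charges are gone, C4, O9, N3, C6 and O2 make up a ring, and C4 is a new stereocentre.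

One level serves throughout, B3LYP-D3(BJ)/def2-SVP, and the energies are electronic; as its zero a barrier has the separated molecules; a solvent model enters by single points alone, on the geometries optimised in the gas phase. The barrier of this step is 7.3 kcal/mol in the gas phase, 8.8 kcal/mol in a conductor-like polarizable continuum model of toluene; the shift with the change of medium is +1.5 kcal/mol. With 72 steps of this class counted, eight of ten shifts lie from +1.2 kcal/mol to +1.9 kcal/mol, around a median of +1.5 kcal/mol; this step belongs to those counted and lies within that span. Turning to a further step of this class, the barrier in the conductor-like model of toluene is estimated as the one in the gas phase plus 1.5 kcal/mol; that estimate has a margin of 0.4 kcal/mol (so far does the span reach from its median); such a margin leaves the continuum model's own error aside. For the step at hand, 7.3 kcal/mol plus 1.5 kcal/mol gives 8.8 kcal/mol, the very value computed in the conductor-like model of toluene, to the tenth; without the 1.5 kcal/mol of the rule the gap is 1.5 kcal/mol.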